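`C/[N+:6]([CH2-:5])=[CH:4]/C#N.C[Se][CH:1]=[CH2:7]>>C[Se][C@H:1]1[CH2:5][N:6](C)[C@@H:4](C#N)[CH2:7]1`

`C/[N+:6]([CH2-:5])=[CH:4]/C#N.C1CC1[CH:1]=[CH2:7]>>C[N:6]1[CH2:5][C@@H:1](C2CC2)[CH2:7][C@H:4]1C#N`

Each of the two reactions drawn here, read from left to right, is a 1,3-dipolar cycloaddition of an azomethine ylide to an alkene.

In both the methylseleno member and the cyclopropyl member, the azomethine ylide is the same molecule. Its C5 is a methylene end with a formal negative charge, N6 carries a formal positive charge and a methyl group, and C4, joined to N6 by a double bond, bears a cyano group and one hydrogen. The alkene partner has C1 joined to C7 by a double bond, and C7 is a terminal methylene carbon. In both reactions two bonds form, C4-C7 and C5-C1, and C7-C1 and C4-N6 each drop to a single bond; no bond breaks as drawn. The one group that is changed sits on C1, an atom that gains a bond. In the methylseleno member C1 carries a selenium atom, which in turn carries a methyl group; in the cyclopropyl member C1 carries a cyclopropyl group through one of its ring carbons. Each product is a saturated five-membered ring of four carbons and one nitrogen. Going round it, N6 is bonded to C5, C5 to C1, C1 to C7, C7 to C4, and C4 back to N6. The methyl group stays on N6, the cyano group on C4, and the varied group on C1.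

Gaps of 1.0 kcal/mol or less are left uncalled; electronic energy and the gas phase apply to every barrier here; the two barriers have the same kind of zero: the separated molecules; no structure is optimised anew for either level: the geometries are those of B3LYP-D3(BJ)/def2-SVP.

At M06-2X/def2-TZVP the calculation gives 3.6 kcal/mol for the methylseleno member and 2.2 kcal/mol for the cyclopropyl member: the two lie 1.4 kcal/mol apart, and the cyclopropyl member has the lower barrier.

The methylseleno member's barrier stands at 3.1 kcal/mol and the cyclopropyl member's at 2.1 kcal/mol at ωB97M-V/def2-TZVP; at 1.0 kcal/mol apart the two are too close to call.

With the change of level the methylseleno member's barrier moves by -0.5 kcal/mol and the cyclopropyl member's by -0.1 kcal/mol; the cyclopropyl member's barrier less the methylseleno member's makes a gap of -1.4 kcal/mol before the change and of -1.0 kcal/mol after, a move of 0.4 kcal/mol.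

Among 93 counted pairs that 110 reactions of the class form, a gap moves by 0.2 kcal/mol in the median where a barrier moves by 0.2 kcal/mol (sizes alone), and by 0.4 kcal/mol or less in eight pairs of ten; counted over the 60 pairs whose gap is called at M06-2X/def2-TZVP: the same order at ωB97M-V/def2-TZVP in 56, the other order in none, too close to call in 4; the count takes in this pair too.

Should a further pair of this class come up, take the gap at M06-2X/def2-TZVP as the estimate of the gap at ωB97M-V/def2-TZVP, usually to within 0.4 kcal/mol; a barrier by itself moves by 0.2 kcal/mol in the median, no further than a gap (0.2 kcal/mol); none of these numbers says how accurate either level is.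

Worked on this pair: a move of 0.4 kcal/mol, within the allowance of 0.4 kcal/mol; the cyclopropyl member has the lower barrier at M06-2X/def2-TZVP; at ωB97M-V/def2-TZVP the two are too close to call.

How often such an estimate holds was counted on some computed cases of the class; for further cases it may hold less often.

Each member's transition state is the exo one; the endo paths are not compared here.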